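`C[C:8](C)([OH:1])[CH:3](N)[CH2:4]N`

What happens to this amino alcohol along its rearrangement path, and how high is the barrier?

Start with what is drawn. C8 carries two methyl groups and the hydroxyl oxygen O1. Its neighbour C3 carries an amino group, one hydrogen and the methylene carbon C4, and C4 bears a second amino group. The reaction as drawn is `C[C:8](C)([OH:1])[CH:3](N)[CH2:4]N>>C[C:8](C)([CH2:4]N)[CH:3](N)[OH:1]`. Read the two sides against each other: C8-O1 and C3-C4 break, while C8-C4 and C3-O1 form. So O1 moves onto C3 and C4 moves onto C8, and C3 bears both the amino group and the hydroxyl group on the right-hand side.

The forecaster reasoned that nothing would ionize and that no neighbouring group would offer a cheap route. It expected the whole cost of stretching two strong bonds to fall on the transition state. It thought that the lone pairs on O1 would let it bridge two carbons comfortably, while C4 would have to bridge with a single electron pair. It reasoned that C3-C4 would therefore lengthen considerably before C8-C4 made real progress. The forecaster judged the reaction to be roughly thermoneutral, so the transition state should sit near the middle of the path. The forecaster expected a leading phase of oxygen bridging and a trailing phase in which C4 would finish its transfer, so that the path would run in two stages.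

Now to the calculation. Unless something else is named, an energy here is an electronic energy at B3LYP-D3(BJ)/def2-SVP in the gas phase, and a barrier is counted from the minimum at the reactant end of the path. By bond order is meant the Wiberg bond order in the IAO basis, by charge the IAO charge.

Where does the transition state lie? The transition state comes at 47% of the stretch of the path in which the bonds change. The blind forecast that the transition state would be central holds: the four forming and breaking bonds have made 50% of their change in bond order at the transition state, on average: by that measure (under 40% early, over 60% late) it is central; where it lies on the way, in per cent of the stretch, is another measure. Now look at C8 and C3: 47% into the stretch of the path in which the bonds change, the electronic energy at B3LYP-D3(BJ)/def2-SVP in the gas phase stands at 89.4 kcal/mol above the minimum at the reactant end of the path; C8-C4 is 2.30 Å long (bond order 0.29), C3-O1 is 2.32 Å long (0.13), C3-C4 is 2.32 Å long (0.22), C8-O1 is 2.15 Å long (0.22).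

How high is the climb? The calculation gives a 95.0 kcal/mol barrier in electronic energy above the minimum at the reactant end of the path at ωB97M-V/def2-TZVP//B3LYP-D3(BJ)/def2-SVP in the gas phase, and beside it stands an 89.4 kcal/mol barrier in electronic energy above the minimum at the reactant end of the path at B3LYP-D3(BJ)/def2-SVP in the gas phase. The blind forecast of 60.0 kcal/mol for the barrier in electronic energy above the minimum at the reactant end of the path at B3LYP-D3(BJ)/def2-SVP in the gas phase was 29.4 kcal/mol too low.

Do the bonds change together or one after the other? The blind forecast that C3-C4 would change before C8-C4 along the path holds: along the path C3-C4 changes before C8-C4. Along the path C8-C4 lags behind C8-O1. Along the path C3-O1 lags behind C3-C4. For the profile as a whole, the blind forecast that the path would run in two stages does not hold: the path has a single stage.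

Then look again at C8-C4 and C3-O1: 99% into the stretch of the path in which the bonds change, the electronic energy at B3LYP-D3(BJ)/def2-SVP in the gas phase stands at 18.4 kcal/mol above the minimum at the reactant end of the path; C8-C4 is 1.63 Å long (bond order 0.93), C3-O1 is 1.74 Å long (0.76), C3-C4 is 2.53 Å long (0.01), C8-O1 is 2.49 Å long (0.01). The blind forecast that oxygen bridging would lead and C4 would trail does not hold: by bond order C3-O1 lags behind C8-C4, both here and at the transition state.

At 99% of that stretch the path is not yet at its end: the energy there lies 23.0 kcal/mol above the minimum at the product end of the path. The step comes with a reaction energy of -4.6 kcal/mol in electronic energy between the minima at the two ends of the path at B3LYP-D3(BJ)/def2-SVP in the gas phase.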